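`C=C[C:8]#[N+:4][O-:1].O=C/[CH:5]=[CH:2]/C(F)(F)F`

Student: When these two molecules join to a ring, where along the way does the top of the barrier lie, and what do the two new bonds look like there?

Tutor: Start with the ring of atoms in which the bonds change. It has five members: O1, N4 and C8 come from one molecule, C5 and C2 from the other. Here is the whole reaction with its labels: `C=C[C:8]#[N+:4][O-:1].O=C/[CH:5]=[CH:2]/C(F)(F)F>>C=C[C:8]1=[N:4][O:1][C@H:2](C(F)(F)F)[C@H:5]1C=O`. The three-atom partner is `C=C[C:8]#[N+:4][O-:1]`. In it C8 carries a vinyl group and is drawn with a triple bond to N4, which bears a formal positive charge, and N4 is bonded to O1, which bears a formal negative charge. The two-atom partner is `O=C/[CH:5]=[CH:2]/C(F)(F)F`. Its double bond runs between C5 and C2. C5 carries the aldehyde group and C2 carries the trifluoromethyl group.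

Now read off what has to happen. C8-C5 forms and O1-C2 forms, and these two new bonds close the ring. Inside the ring, C8-N4 drops to a double bond and C5-C2 drops to a single bond. The product is `C=C[C:8]1=[N:4][O:1][C@H:2](C(F)(F)F)[C@H:5]1C=O`, a ring of five atoms as drawn, with the vinyl group still on C8, the aldehyde group still on C5 and the trifluoromethyl group still on C2.

That leaves your questions open. Where on the path does the transition state lie? How long are the two new bonds there, and how high is the energy? Do the bonds change in one go or in separate stages?

Two conventions are needed for the walk along the path. For the energies, barriers are counted from the complex of the two partners; unless something else is named they are given in electronic energy, in the gas phase, at B3LYP-D3(BJ)/def2-SVP. For the bonds, by bond order is meant the Wiberg bond order in the IAO basis.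

Take the stages question to begin with. According to the calculation, along the path the bonds change in one stage.

Next, go to the top of the profile and look at the two gaps that have to close, the one between C8 and C5 and the one between O1 and C2. The computed path shows that at 40% of the stretch of the path in which the bonds change the electronic energy at B3LYP-D3(BJ)/def2-SVP in the gas phase is 12.5 kcal/mol above the complex of the two partners, with C8-C5 at 2.20 Å (bond order 0.29), O1-C2 at 2.17 Å (0.28). As for the place of this point, judged by how far the bond changes have come, the transition state is early.

The height of that point is the barrier of the step. The climb comes out as a 12.5 kcal/mol barrier in electronic energy above the complex of the two partners at B3LYP-D3(BJ)/def2-SVP in the gas phase. A second level, applied to the same geometries, yields a 14.3 kcal/mol barrier in electronic energy above the complex of the two partners at ωB97M-V/def2-TZVP//B3LYP-D3(BJ)/def2-SVP in the gas phase.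

You may also ask when each new bond has covered the middle of its own change. For the carbon-carbon bond, C8-C5 reaches half of its change at 54% of the stretch of the path in which the bonds change. For the oxygen-carbon bond, O1-C2 reaches half of its change at 58% of that stretch.

What remains is the product end. Look once more at the same two distances and their bond orders, now close to the end of the stretch, and at where the energy stands relative to the starting complex. In the calculation, at 96% of the stretch of the path in which the bonds change the electronic energy at B3LYP-D3(BJ)/def2-SVP in the gas phase is 20.4 kcal/mol below the complex of the two partners, with C8-C5 at 1.60 Å (bond order 0.91), O1-C2 at 1.60 Å (0.84).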